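`[CH:5]#[N+:7][CH2-:4].CC(=O)O[CH:8]=[C:9](C)C`

The question: what does exchanging the acetoxy group on C8 for a methoxycarbonyl group do to the barrier and to the transition state of this ring-forming addition?

The two alkenes are `CC(=O)O[CH:8]=[C:9](C)C` for the acetoxy member and `COC(=O)[CH:8]=[C:9](C)C` for the methoxycarbonyl member. Both carry two methyl groups on C9, and both carry one hydrogen and the varied group on C8. The acetoxy group is joined to C8 through its oxygen, the methoxycarbonyl group through its carbonyl carbon. The other reactant, `[CH:5]#[N+:7][CH2-:4]`, brings the methylene end C4 and, across N7, the carbon C5. C4-C8 and C5-C9 form in this step, C5-N7 drops to a double bond, and C9-C8 drops to a single bond. Each product is a five-membered ring with one nitrogen. The varied group sits directly on an atom that gains a bond; C9, next to it, gains the other.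

The forecaster reasoned that the dipole would be the nucleophilic partner and would pair best with an alkene whose empty orbital was low. It reasoned that the oxygen lone pair of the acetoxy group would push density into the alkene and raise that orbital. The forecaster expected the carbonyl of the methoxycarbonyl group to lower that orbital and to narrow the gap to the dipole's filled orbital. The forecaster concluded that the methoxycarbonyl member would have the lower barrier by a clear gap.

Barriers are counted from the separated molecules; unless something else is named they are given in electronic energy, in the gas phase, at ωB97M-V/def2-TZVP//B3LYP-D3(BJ)/def2-SVP. The blind forecast that the methoxycarbonyl member would have the lower barrier holds: the barrier in electronic energy above the separated molecules at ωB97M-V/def2-TZVP//B3LYP-D3(BJ)/def2-SVP in the gas phase for the acetoxy member, 10.6 kcal/mol, is higher than that for the methoxycarbonyl member, 5.1 kcal/mol. As to the size of the gap, the blind forecast of 4.0 kcal/mol for the gap by which the methoxycarbonyl member would lie below the other, both barriers taken in electronic energy above the separated molecules at ωB97M-V/def2-TZVP//B3LYP-D3(BJ)/def2-SVP in the gas phase, came out 1.5 kcal/mol too small, which counts as a hit. Across the pair, the barrier in electronic energy above the separated molecules at ωB97M-V/def2-TZVP//B3LYP-D3(BJ)/def2-SVP in the gas phase of the acetoxy member lies 5.5 kcal/mol above that of the methoxycarbonyl member.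

Now to each member's transition state. The varied group stands on C8. The bond to ask about next is C4-C8. C4-C8 at the transition state of the methoxycarbonyl member, 2.65 Å, is longer than that bond at the transition state of the acetoxy member, 2.44 Å. How far each bond has come needs a scale: the bond orders are of Wiberg's kind, in the IAO basis, at B3LYP-D3(BJ)/def2-SVP. On that scale, the share of its change in bond order that C4-C8 has made at the transition state of the acetoxy member, 26%, is larger than that at the transition state of the methoxycarbonyl member, 17%.

The other new bond is C5-C9, on the carbon that holds the two methyl groups. C5-C9 at the transition state of the acetoxy member, 2.37 Å, is longer than that bond at the transition state of the methoxycarbonyl member, 2.26 Å, and the share of its change in bond order that C5-C9 has made at the transition state of the methoxycarbonyl member, 30%, and that at the transition state of the acetoxy member, 26%, are about the same.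

Within each member the two bonds can also be set against each other. For the methoxycarbonyl member, C4-C8 at the transition state of the methoxycarbonyl member, 2.65 Å, is longer than C5-C9, 2.26 Å. For the acetoxy member, C4-C8 at the transition state of the acetoxy member, 2.44 Å, is longer than C5-C9, 2.37 Å, and C5-C9 and C4-C8 are about equally far along at the transition state of the acetoxy member. Along the path, the transition state is early in both members. At the end of the step, the reaction energy in electronic energy between the separate, relaxed molecules of the two sides at ωB97M-V/def2-TZVP//B3LYP-D3(BJ)/def2-SVP in the gas phase for the methoxycarbonyl member, -73.3 kcal/mol, is higher than that for the acetoxy member, -75.8 kcal/mol. A second pair of barriers sits beside the first: the barrier in electronic energy above the separated molecules at B3LYP-D3(BJ)/def2-SVP in the gas phase for the acetoxy member, 8.0 kcal/mol, is higher than that for the methoxycarbonyl member, 2.7 kcal/mol.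

Does the C4-C8 distance at the transition state go along with the barrier here?

In this pair the lower barrier in electronic energy above the separated molecules at ωB97M-V/def2-TZVP//B3LYP-D3(BJ)/def2-SVP in the gas phase goes with the longer C4-C8 distance at the transition state.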